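How high is the barrier for `[cH:1]1[cH:2][c:6](N2CCN(CC2)C(=O)OC(C)(C)C)c(NC(=O)c2nc3c(cccc3)cc2)cc1Br.[CH3:3]>>C1(NC(=O)c2ccc3c(n2)cccc3)=CC(Br)=[CH:1][C@H:2]([C:6]1N1CCN(C(OC(C)(C)C)=O)CC1)[CH3:3]`, and how long is the forming bond at the transition state?

The forecaster thought of this as a small carbon radical meeting an electron-rich ring. The drawing shows an attack of a small carbon radical at a ring carbon of a six-membered aromatic ring.

Let us read the drawing slowly. C6 carries the piperazine nitrogen. C2 is its ring neighbour and bears a hydrogen, and C1 is the next ring carbon beyond C2. One new bond forms, C2-C3, between that ring carbon and the methyl carbon. In the product, C2 is a saturated ring carbon carrying both the methyl group and its hydrogen, and C6 is drawn as the radical centre. C6-C2 and C2-C1 each drop to a single bond.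

Now back to the reasoning from structures alone. The forecaster reasoned that the new sigma bond would outweigh the cost of breaking up the aromatic ring, so the step should release energy. The forecaster expected spin in the adduct to reach C6, where the piperazine nitrogen should help through its lone pair. The forecaster thought that help would be limited, since the neighbouring amide and the ring would twist that nitrogen out of conjugation. The forecaster judged that the bromine and the amide nitrogen would have only small effects. A barrier close to that of methyl addition to benzene would follow from this, perhaps slightly below it. The adjacent piperazine should offset part of that lowering. The forecaster pictured a fairly early transition state with the forming bond much longer than a normal single bond. The cost to the ring should keep it from being extremely early.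

Now for the calculation. For the energies, the scale is gas-phase electronic energy, from the separate molecules. Behind both energies and geometries stands a neural network potential, OrbMol v2.

In the calculation, the climb comes out as a barrier of 9.4 kcal/mol. The blind forecast of 7.5 kcal/mol for the barrier came out 1.9 kcal/mol too low. Next comes a reaction energy that comes to -17.0 kcal/mol between the separated, relaxed molecules of the two sides. A single starting conformer lies behind the barrier.

Consider the two ring bonds at C2. The computed structures give C6-C2 at 1.40 Å at the reactant end of the path and C2-C1 measuring 1.38 Å at the reactant end of the path. Beside those stand C6-C2 measuring 1.43 Å in the transition state and C2-C1 measuring 1.41 Å at the saddle point. The third picture has C6-C2 of length 1.52 Å at the end of the path and C2-C1 measuring 1.50 Å at the product end of the path.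

That leaves the new bond, the one the question asked about. The optimised structures give a C2-C3 length of 1.54 Å at the path's end. Set against that stands C2-C3 measuring 2.19 Å in the transition state. The guess of 2.29 Å for C2-C3 lay 0.10 Å too long. The potential imitates ωB97M-V in def2-TZVPD. To agree with DFT on steps of this kind, the energy of the separated reactants was raised by four tenths of a kcal/mol.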